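Bonds to make in `CC(=O)[C:4]#[N+:5][N-:9]C.C[C:7]#[C:8]Br>>CC(=O)[c:4]1[n:5][n:9](C)[c:7](C)[c:8]1Br`: C4-C8 and N9-C7, with none to break outright. As drawn, from left to right, this step is a 1,3-dipolar cycloaddition of a nitrile imine to an alkyne.

Now the two molecules, as drawn. In the nitrile imine, three atoms form the chain that reacts: C4, N5 and N9. C4 is triple-bonded to N5 and carries an acetyl group. N5 has the formal positive charge and no substituent of its own. N9 is singly bonded to N5, has the formal negative charge and carries a methyl group. So the two ends of this chain, C4 and N9, are the atoms that pick up new partners.

The alkyne is short: C7 is triple-bonded to C8, with a methyl group on C7 and a bromine atom on C8. Its two ends differ, and the drawing pairs them in one specific way: C8 goes to C4, and C7 goes to N9.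

The reacting atoms are C4, N5, N9, C7 and C8, and at the saddle point they form a ring of five atoms. The acetyl group, both methyl groups and the bromine atom have no bond on the list of changes.

What is new in the product is a five-membered ring with N5 and N9 adjacent, closed by C4-C8 and N9-C7. C4-N5 and C8-C7 are no longer triple bonds and remain as ring bonds, the formal charges are gone, and C4 now bears the acetyl group inside a neutral ring.

Geometries from B3LYP-D3(BJ)/def2-SVP; on them electronic energies in the gas phase, barriers from the separated molecules. This step's barrier reads 14.9 kcal/mol at B3LYP/def2-SVP and 7.3 kcal/mol at B3LYP-D3(BJ)/def2-SVP, a move by -7.6 kcal/mol. In its class, 103 steps computed alike, the same change comes to -5.8 kcal/mol in the median and to between -7.5 kcal/mol and -4.8 kcal/mol in eight of ten: this step lies under the lower end of that span. For a next step of this class computed alike: add the class's median to the barrier at B3LYP/def2-SVP and allow for 1.7 kcal/mol: in eight of ten or more of these steps the sum lay that near the barrier at B3LYP-D3(BJ)/def2-SVP. For this step the sum is 9.1 kcal/mol and the barrier at B3LYP-D3(BJ)/def2-SVP 7.3 kcal/mol: 1.8 kcal/mol apart, outside the allowance; without the median added the miss is 7.6 kcal/mol; this step is itself among the 103 steps counted.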